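Look at the groups on the reacting atoms as you read the reaction: `COC[C:5]([C-:3](S(C)(=O)=O)[N+:6](C)=[CH2:4])=[O:7]>>COC[C:5]1=[C:3](S(C)(=O)=O)[N:6](C)[CH2:4][O:7]1`. The step drawn here, read from left to right, is a ring closure of an acyl azomethine ylide to a 4-oxazoline. What sits on C3? A methylsulfonyl group, and in the drawing C3 carries the formal negative charge. Its neighbour N6 carries the formal positive charge and a methyl group, and a double bond joins it to C4, a methylene end. And C5, on the other side of C3? You have a carbonyl carbon there: it bears a methoxymethyl group and holds O7 by a double bond. Which new bond do you draw? C4-O7 forms. What changes in the bonds around it? N6-C4 drops to a single bond, C5-O7 drops to a single bond, and C3-C5 rises to a double bond. And the formal charges? The product as drawn has none on any atom. How large is its ring? You count five members: O7, C4, N6, C3 and C5. Every structure stays as optimised in the gas phase; a solvent model changes the energy alone; one level serves throughout, B3LYP-D3(BJ)/def2-SVP, and the energies are electronic; barriers are heights above the reactant at its lowest located minimum. This step has a barrier of 5.3 kcal/mol in a conductor-like polarizable continuum model of acetonitrile and one of 4.8 kcal/mol in the SMD (solvation model based on density) continuum model of acetonitrile: the change of model shifts the barrier by -0.5 kcal/mol. Among the steps counted for the class, 43 in all, the median of the shifts is -0.5 kcal/mol, and -0.7 kcal/mol to -0.4 kcal/mol is the span of eight in ten; this step belongs to those counted and lies within that span. With a further step of the class in view, the barrier in the SMD model of acetonitrile is estimated as the one in the conductor-like model of acetonitrile less 0.5 kcal/mol; the margin on that is 0.2 kcal/mol, the farthest that the span runs from its median; the margin is on the shift alone, not on how true either model is. Put to this step, the rule gives 5.3 kcal/mol less 0.5 kcal/mol, or 4.8 kcal/mol: to the tenth the barrier computed in the SMD model of acetonitrile; without the 0.5 kcal/mol of the rule the gap is 0.5 kcal/mol.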